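`c1ccc([N-:5][N+:3]#[CH:6])cc1.CS[C:8]#[CH:9]`

Look with me at five atoms, N5, N3, C6, C8 and C9: at the saddle point of `c1ccc([N-:5][N+:3]#[CH:6])cc1.CS[C:8]#[CH:9]>>CS[c:8]1[cH:6][n:3][n:5](-c2ccccc2)[cH:9]1` they are the ring of the reacting atoms, and every bond we care about today lies in that ring.

The step drawn here, read from left to right, is a 1,3-dipolar cycloaddition of a nitrile imine to an alkyne.

What can you read off the drawing? In the left-hand molecule a phenyl ring is bonded to N5, N5 is bonded to N3, and N3 is bonded to the terminal carbon C6. In the alkyne, C8 carries the methylthio group and C9 carries a hydrogen. Which bonds must form? C6-C8 and N5-C9, and those two close the ring of the product.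

The saddle point and the minima on both sides were optimised at B3LYP-D3(BJ)/def2-SVP, and each other level you meet today is a single point on those geometries. So here are your questions. How high is the barrier? How far does the number differ from level to level?

The setting, unless another is named: electronic energy, B3LYP-D3(BJ)/def2-SVP, the gas phase, with a barrier measured from the separated molecules.

Where do we start? With the level that located the structures, which gives a barrier of 4.0 kcal/mol at B3LYP-D3(BJ)/def2-SVP in the gas phase, in electronic energy, above the separated molecules. Now keep the basis set and change the method: a single point yields a barrier of 10.0 kcal/mol at B3LYP/def2-SVP//B3LYP-D3(BJ)/def2-SVP in the gas phase, in electronic energy, above the separated molecules. And with the other basis set? That single point yields a barrier of 2.5 kcal/mol at B3LYP-D3(BJ)/6-31G(d)//B3LYP-D3(BJ)/def2-SVP in the gas phase, in electronic energy, above the separated molecules.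

Now the reaction energies, in the same order. The level that located the structures gives a -106.8 kcal/mol reaction energy at B3LYP-D3(BJ)/def2-SVP in the gas phase, in electronic energy, between the separate, relaxed molecules of the two sides. The single point with the same basis set gives a -100.2 kcal/mol reaction energy at B3LYP/def2-SVP//B3LYP-D3(BJ)/def2-SVP in the gas phase, in electronic energy, between the separate, relaxed molecules of the two sides. The single point with the other basis set gives a -108.4 kcal/mol reaction energy at B3LYP-D3(BJ)/6-31G(d)//B3LYP-D3(BJ)/def2-SVP in the gas phase, in electronic energy, between the separate, relaxed molecules of the two sides.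

Back to the barrier: how large is each shift? Take the levels in the order you have just heard them. In electronic energy in the gas phase, the change from B3LYP-D3(BJ)/def2-SVP to B3LYP/def2-SVP//B3LYP-D3(BJ)/def2-SVP raises the barrier, counted from the separated molecules, by 6.0 kcal/mol. For the other basis set, in electronic energy in the gas phase, the change from B3LYP-D3(BJ)/def2-SVP to B3LYP-D3(BJ)/6-31G(d)//B3LYP-D3(BJ)/def2-SVP lowers the barrier, counted from the separated molecules, by 1.5 kcal/mol.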